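`c1(=O)n(C)c(Cn2c(=O)c(Oc3c[c:1]([F:2])[c:9](-[c:8]4[c:6](ccc[cH:10]4)[CH3:4])[cH:7]c3)c(C(F)(F)F)cc2)n[nH]1`
`[CH3:18][n:12]1[c:14](-[c:13]2[cH:20]cc3NC(=O)C(c3[c:17]2[F:15])(C)C)[cH:11]cc1C#N`

The part that moves is the bond between the two aromatic rings, C8-C9 in the first drawing and C14-C13 in the second, and you asked what it takes to carry one ring past the other. Picture each pair of rings as two cards hinged on that bond. Here is molecule A: `c1(=O)n(C)c(Cn2c(=O)c(Oc3c[c:1]([F:2])[c:9](-[c:8]4[c:6](ccc[cH:10]4)[CH3:4])[cH:7]c3)c(C(F)(F)F)cc2)n[nH]1`. And here is molecule B: `[CH3:18][n:12]1[c:14](-[c:13]2[cH:20]cc3NC(=O)C(c3[c:17]2[F:15])(C)C)[cH:11]cc1C#N`.

In each the step is a rotation around the bond linking two aromatic rings, through the flat form. At both bonds, one end is a six-membered carbon ring. At the other end they part ways: molecule A has a second six-membered carbon ring, and molecule B has a five-membered ring in which the nitrogen N12 is bonded to C14. The source of geometries and energies is OrbMol v2, which is a neural network potential.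

Begin with the neighbours of each hinge; the drawing gives those at once. Around C8-C9 of molecule A, C1 bears a fluorine, C7 bears a hydrogen, C6 bears a methyl group and C10 bears a hydrogen. Of the four atoms beside the axis of molecule B, C17 bears a fluorine, C20 bears a hydrogen, N12 bears a methyl group and C11 bears a hydrogen. Atom for atom the two sets are alike in kind, the one change being that the methyl group hangs on carbon in molecule A and on nitrogen in molecule B.

Now follow the rings into the plane. Going through the plane brings C6 of molecule A past C7 and C10 past C1. At the saddle point N12 of molecule B faces C20 and C11 faces C17. In both, then, the methyl group sweeps past a ring hydrogen, and the fluorine meets the other ring hydrogen.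

Take the geometry of molecule A first. At the transition state the twist of one ring against the other of molecule A comes to 0°; it is about 65° in the form it leaves and about 65° in the form it reaches. Where C6 of molecule A passes C7, H4···H7 closes to 1.93 Å at the saddle point. At the saddle point, where C10 of molecule A meets C1, H10···F2 is down to 1.93 Å. C8-C9 of molecule A reads 1.51 Å at the saddle, against 1.49 Å in the form it leaves and 1.49 Å in the form it reaches. The angle C10-C8-C9 of molecule A is 119° at all three points.

Molecule B goes through the same motion with its five-membered ring. The twist of one ring against the other of molecule B reads 0° at the transition state, against about 55° in the form it leaves and about 55° in the form it reaches. At the transition state, where N12 of molecule B meets C20, H18···H20 is down to 2.03 Å. On the edge where C11 of molecule B faces C17, the closest contact at the transition state is H11···F15 at 2.11 Å. C14-C13 of molecule B moves from 1.47 Å through 1.48 Å in the transition state to 1.47 Å. The angle C11-C14-C13 of molecule B goes from 129° in the form it leaves to 128° at the saddle and to 129° in the form it reaches.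

Next come the energies. The measure is gas-phase electronic energy, from the starting form. The computation returns an 11.1 kcal/mol barrier for molecule A and a 5.4 kcal/mol barrier for molecule B. A single starting conformer stands behind each barrier. The end of molecule A lies at 0.0 kcal/mol against the start, which counts as level. The end minus the start of molecule B comes to 0.0 kcal/mol, and the two count as level.

A word on where these energies come from. The potential aims to copy ωB97M-V with def2-TZVPD. Then a word on the search itself. Each molecule has a single located saddle point here, and more may exist.

Which of the two has the higher barrier? Molecule A has the higher barrier, 5.7 kcal/mol above that of molecule B. Before you pin that gap on the hinge neighbours alone, read the rest of each drawing. In molecule A, the ring holding C9 carries an oxygen bridge to a six-membered ring with a ring nitrogen, a carbonyl group and a trifluoromethyl group, and that nitrogen leads through a methylene link to a five-membered ring with three nitrogens. In molecule B, the ring holding C13 is fused to a five-membered ring with an amide and two methyl groups on one carbon, and the ring holding C14 carries a nitrile on the carbon next to N12. These molecules differ in more than the groups next to the axis.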